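The ring of atoms in which the bonds change can be read from the labelled reaction `c1coc([C:1]([CH:5]=[CH2:6])=[O:7])c1.C1[CH:2]=[CH:3]1>>c1coc([C:1]2=[CH:5][CH2:6][C@H:2]3C[C@H:3]3[O:7]2)c1`. At the transition state six reacting atoms make up this ring, O7, C1, C5 and C6 from the vinyl ketone and C2 and C3 from cyclopropene, and the shape is endo. The ketone `[CH2:6]=[CH:5][C:1](=[O:7])c1ccco1` carries a furan ring and a vinyl group on the carbonyl carbon C1, with C5 as the vinyl carbon bonded to C1 and C6 as the methylene end. Read along the chain, O7, C1, C5 and C6 form a four-atom unit with a double bond at each end and a single bond in the middle. The partner `[CH:3]1=[CH:2]C1` offers one double bond, between C2 and C3, in a three-membered ring closed by an unlabelled methylene carbon. Two new bonds form, one from the methylene end C6 to C2 and the other from the carbonyl oxygen O7 to C3. The drawing has three double bonds on these atoms at the start and one at the end, and that one lies between C1 and C5, where the single bond stood. Each of the three old double bonds ends as a single bond, and O7 ends as a ring ether oxygen bonded to C1 and C3. The furan ring lies outside the reacting atoms and stays on C1. The three-membered ring also stays, now saturated, and shares C2 and C3 with the new ring. The product `[CH:5]1=[C:1](c2ccco2)[O:7][C@@H:3]2C[C@@H:2]2[CH2:6]1` has a six-membered ring with one oxygen in it, fused to that three-membered ring and bearing the furan ring on C1. No structure was relaxed in a solvent: each number there rests on single points at the gas-phase geometries and is set against the gas phase; energies are electronic, at B3LYP-D3(BJ)/def2-SVP, the barrier counted from the complex of the two partners; 0.5 kcal/mol or less counts as about the same. For this endo saddle point the calculation gives a barrier of 10.4 kcal/mol in the gas phase. For acetonitrile, the conductor-like model raises the barrier by 0.4 kcal/mol; SMD raises it by 0.4 kcal/mol: both count as about the same as in the gas phase. For toluene, the conductor-like model raises the barrier by 0.2 kcal/mol; SMD raises it by 0.3 kcal/mol: both count as about the same as in the gas phase. Acetonitrile and toluene leave the barrier about where the other does, 0.2 kcal/mol apart, both in the conductor-like model. The charges are IAO charges. The labelled atoms are O7 and C1 of the carbonyl group, C5 and C6 of the vinyl group and C2 and C3 of the cyclopropene double bond: C6-C2 forms, O7-C3 forms, C5-C1 rises to a double bond, and C6-C5, C1-O7 and C2-C3 each drop to a single bond. Signs aside, the labelled atoms bear 0.11 e less charge at the transition state than at the reactant end of the path. Of every 100 steps computed alike whose labelled atoms bear over 0.10 e less charge, signs aside, at the transition state, acetonitrile in the conductor-like model lowers the barrier in 31, leaves it about the same in 36 and raises it in 33: this step is one of the 36 with about the same barrier; in SMD acetonitrile leaves this step's barrier about the same.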